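`CO/[CH:1]=[CH:8]\[CH:7]=[CH2:5].O=C[CH:4]=[CH2:9]`

Look at the reacting atoms as drawn, and start with what sits on them. C1 carries the group that varies, C4 carries an aldehyde group, and C5 and C9 are bare methylene ends. C8 and C7 link C1 to C5 along the diene chain.

What happens to these atoms? Take the methoxy member as your example: `CO/[CH:1]=[CH:8]\[CH:7]=[CH2:5].O=C[CH:4]=[CH2:9]>>CO[C@@H:1]1[CH:8]=[CH:7][CH2:5][CH2:9][C@H:4]1C=O`. Two bonds form, C5-C9 and C1-C4, and C7-C8 rises to a double bond, while C1-C8, C5-C7 and C4-C9 drop to single bonds. In every member the reacting atoms form a ring of six atoms at the transition state.

What differs, then? Just the group on C1. The dienes are `[CH2:5]=[CH:7]/[CH:8]=[CH:1]\OC` with methoxy, `[CH2:5]=[CH:7]/[CH:8]=[CH:1]\Cl` with chloro, `[CH2:5]=[CH:7]/[CH:8]=[CH:1]\OC(C)=O` with acetoxy and `[CH2:5]=[CH:7]/[CH:8]=[CH:1]\C#N` with cyano, and each meets the same aldehyde, `C=CC=O`. You can sort them by the atom bonded to C1. Methoxy and acetoxy both attach through oxygen, chloro attaches through chlorine, and cyano attaches through carbon.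

What would you predict from these drawings alone? The forecaster reasoned that the barrier would depend on how well each group pushes electron density into C1. It expected methoxy to give the lowest barrier as the strongest donor. The forecaster thought that acetoxy would come second because its carbonyl should weaken the push from oxygen. Chloro should sit above acetoxy because chlorine would push weakly and be a larger atom than oxygen. The cyano group should give the highest barrier because the forecaster expected it to withdraw electrons from the diene.

So how high are the barriers in the calculation? What follows is electronic energy at ωB97M-V/def2-TZVP on geometries from B3LYP-D3(BJ)/def2-SVP in the gas phase wherever nothing else is named, with each barrier counted from the separated molecules. Among the four members, the blind forecast that the barriers would rise in the order the methoxy member, the acetoxy member, the chloro member and the cyano member does not hold: in rising order of the barrier in electronic energy above the separated molecules at ωB97M-V/def2-TZVP//B3LYP-D3(BJ)/def2-SVP in the gas phase: the methoxy member, 18.2 kcal/mol, and the cyano member, 18.6 kcal/mol, and the acetoxy member, 19.2 kcal/mol, about the same; the chloro member, 22.3 kcal/mol. Across the series you have a range of 4.1 kcal/mol between the lowest and the highest value of the barrier in electronic energy above the separated molecules at ωB97M-V/def2-TZVP//B3LYP-D3(BJ)/def2-SVP in the gas phase in the series.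

What else changes from member to member? Take one quantity at a time, beginning with the reaction energy. In rising order of the reaction energy in electronic energy between the separate, relaxed molecules of the two sides at ωB97M-V/def2-TZVP//B3LYP-D3(BJ)/def2-SVP in the gas phase: the acetoxy member, -45.5 kcal/mol, and the chloro member, -45.5 kcal/mol, about the same; the cyano member, -42.3 kcal/mol, and the methoxy member, -42.2 kcal/mol, about the same.

Now step to the transition state itself. Charges are IAO charges and bond orders are Wiberg bond orders in the IAO basis, at B3LYP-D3(BJ)/def2-SVP. The transition state is early in all four members. How far have the forming bonds come? Take the methoxy member: the two forming bonds have made 34% of their change in bond order on average at the transition state of the methoxy member, and at the transition state of the methoxy member, C5-C9 is further along than C1-C4. Compare the chloro member, where the two forming bonds have made 36% of their change in bond order on average at the transition state of the chloro member, and at the transition state of the chloro member, C1-C4 is less advanced than C5-C9. For the acetoxy group, the two forming bonds have made 36% of their change in bond order on average at the transition state of the acetoxy member, and C5-C9 is further along than C1-C4 at the transition state of the acetoxy member. With the cyano group, the two forming bonds have made 34% of their change in bond order on average at the transition state of the cyano member, and C5-C9 is further along than C1-C4 at the transition state of the cyano member.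

How evenly do the two forming bonds change? In rising order of the synchronicity at the transition state: the methoxy member, 0.47; the cyano member, 0.53; the acetoxy member, 0.62, and the chloro member, 0.65, about the same.

Finally, look at the charge on the atom that bears the group. The two groups bound through oxygen give C1 with a charge of 0.09 e at the transition state of the methoxy member and C1 with a charge of 0.07 e at the transition state of the acetoxy member. The remaining pair gives C1 with a charge of -0.14 e at the transition state of the chloro member and C1 with a charge of -0.19 e at the transition state of the cyano member.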